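Bonds to make and break in `CC[N-:7]/[N+:3](C)=[N:6]/C.COC(=O)[CH:9]=[CH2:1]>>CC[N:7]1[N:3](C)[N:6](C)[C@@H:9](C(=O)OC)[CH2:1]1`: N6-C9 forms, N7-C1 forms, C9-C1 drops to a single bond and N6-N3 drops to a single bond. The step drawn here, read from left to right, is a 1,3-dipolar cycloaddition of an azimine to an alkene.

Reading the left side atom by atom: N7 carries the ethyl group and the formal negative charge, N3 carries a methyl group and the formal positive charge, and N6, doubly bonded to N3, carries the other methyl group. On the alkene, C9 bears the ester group and C1 is the methylene end. That puts N6 on the ester-bearing carbon and N7 on the methylene end. The product is a five-membered ring of N7, N3, N6, C9 and C1, with no formal charges left.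

The saddle point between the two sides is exo, with the ester carbonyl s-cis to the reacting C=C bond, and there the reacting atoms form a ring of five atoms. It was optimised at B3LYP-D3(BJ)/def2-SVP in the gas phase, and so were the minima on both sides. The other two levels in these notes are single points on those geometries.

Open questions for this one saddle point: what does a single point at B3LYP/6-31G(d) do to the barrier? What does one at M06-2X/6-311+G(d,p) do? Which way does each shift go, and how large is it? Where do the barriers themselves stand, and where does the reaction energy stand at each level?

Barriers are counted from the separated molecules; unless something else is named they are given in electronic energy, in the gas phase, at B3LYP-D3(BJ)/def2-SVP.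

Shifts go down in my notes ahead of the barriers. Start with the level that carries the same functional name. Going from B3LYP-D3(BJ)/def2-SVP to B3LYP/6-31G(d)//B3LYP-D3(BJ)/def2-SVP, in electronic energy in the gas phase, raises the barrier, counted from the separated molecules, by 10.4 kcal/mol (this shift includes the effect of dropping the dispersion correction). Now the other single point. Going from B3LYP-D3(BJ)/def2-SVP to M06-2X/6-311+G(d,p)//B3LYP-D3(BJ)/def2-SVP, in electronic energy in the gas phase, raises the barrier, counted from the separated molecules, by 2.7 kcal/mol.

Next, the barriers, in the same order of levels. The first single point gives a 16.8 kcal/mol barrier in electronic energy above the separated molecules at B3LYP/6-31G(d)//B3LYP-D3(BJ)/def2-SVP in the gas phase. The second one gives a 9.1 kcal/mol barrier in electronic energy above the separated molecules at M06-2X/6-311+G(d,p)//B3LYP-D3(BJ)/def2-SVP in the gas phase. Back on the geometry's own level, the calculation has a 6.4 kcal/mol barrier in electronic energy above the separated molecules at B3LYP-D3(BJ)/def2-SVP in the gas phase.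

Now the two ends of the step, product against reactants, again in that order. The first single point comes out at a -18.3 kcal/mol reaction energy in electronic energy between the separate, relaxed molecules of the two sides at B3LYP/6-31G(d)//B3LYP-D3(BJ)/def2-SVP in the gas phase. The second one comes out at a -32.9 kcal/mol reaction energy in electronic energy between the separate, relaxed molecules of the two sides at M06-2X/6-311+G(d,p)//B3LYP-D3(BJ)/def2-SVP in the gas phase. The geometry's own level closes the list with a -28.6 kcal/mol reaction energy in electronic energy between the separate, relaxed molecules of the two sides at B3LYP-D3(BJ)/def2-SVP in the gas phase.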